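What could the forecaster see, and what not? It had the two reactants, `[H]/N=[N:4]/[CH:8]=N/[H]` and `[H]/N=[C:6](\C)[NH2:5]`, the two products, `[H]/N=[C:6](C)\[N:4]=N\[H]` and `[H]/N=[CH:8]/[NH2:5]`, and the list of bonds that change. It had no energy, no length and no bond order from the calculation. The drawn structures say this much: the amino nitrogen N5 sits on C6 in the reactant and on C8 in the product, and the diazenyl nitrogen N4 sits on C8 in the reactant and on C6 in the product. C6-N4 forms and N5-C8 forms. C6-N5 breaks and C8-N4 breaks. The four reacting atoms make a ring of four at the saddle point.

How high would the barrier be? The forecaster reasoned that both carbons are imine carbons that could each accept a nucleophile. It reasoned that such an exchange should cost less than one between saturated centres. The small ring and the loss of conjugation in both reactants should nevertheless make the barrier high, the forecaster argued.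

Where would the saddle point lie between the two sides? The forecaster argued that an amidine and a diazenyl imine stand on both sides, so that the reaction energy should be close to zero. The forecaster judged the transition state central over all four bonds.

What of the lengths? The forecaster thought N5 the better nucleophile and C8 the more electrophilic carbon. The N5-C8 bond was expected to be largely made at the saddle point, with N5 pictured as ammonium-like and bridging the two carbons. The forecaster thought the diazenyl group a poorer donor and a moderate leaving group. The C8-N4 bond was expected to be stretched only moderately from its reactant length.

Bond orders (Wiberg, IAO basis) and IAO charges are ours, at B3LYP-D3(BJ)/def2-SVP on the geometries of the RGD1 data set. The saddle point and the energies are that set's own: electronic energies at B3LYP-D3/TZVP in the gas phase, each side as the set optimised it, each molecule on its own. The set assigned the saddle point to this reaction with a trained classifier, and it reports no path followed from it at a DFT level.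

The bond to ask about now is the one between the amino nitrogen and C8. The optimised saddle point has N5-C8 at 1.50 Å at the transition state. On that distance, the forecast of 1.55 Å for N5-C8 was 0.05 Å too long, which counts as a hit. How much bond stands behind this length? The analysis assigns an N5-C8 bond order of 0.88.

Next comes the bond that C8 gives up. The calculation finds C8-N4 at 2.09 Å. The forecast of 1.60 Å for C8-N4 was 0.49 Å too short. Its partner figure is a C8-N4 bond order of 0.31.

What has to be known about the other carbon? At C6 the same picture shows C6-N5 at 1.56 Å and C6-N4 at 2.11 Å.

How far has each bond come? For the two bonds at C8: N5-C8 stands at 73% of its change in bond order, and C8-N4 stands at 71% of its change in bond order. For the two at C6: C6-N5 stands at 32% of its change in bond order, and C6-N4 stands at 25% of its change in bond order. Over the whole ring, on average the four forming and breaking bonds stand at 50% of their change in bond order. As to where this saddle point lies, the blind forecast that the transition state would be central holds: this is a central transition state.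

What remains is the energy. Between the two sides the data set has a reaction energy of 1.8 kcal/mol. For the way back it has a 54.8 kcal/mol reverse barrier above the separate products. The forward climb comes out as a 56.7 kcal/mol barrier above the separate reactants. Against this number, the blind forecast of 58.0 kcal/mol for the barrier was 1.3 kcal/mol too high, which counts as a hit.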